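`C[N+:7](C)([O-:2])[CH2:5][CH2:4]C1CCC1`

Which of H4-O2, H4-C4 and C5-N7 are made and which are broken in `C[N+:7](C)([O-:2])[CH2:5][CH2:4]C1CCC1>>C[N:7](C)[OH:2].C1CC([CH:4]=[CH2:5])C1`, and what stands at the reacting atoms? As drawn, from left to right, this step is a Cope elimination. H4-O2 is the new bond, and H4-C4 and C5-N7 are the two bonds that break. The left side is one molecule, the amine oxide `C[N+:7](C)([O-:2])[CH2:5][CH2:4]C1CCC1`. Its N7 carries two methyl groups, the oxygen O2 and the chain carbon C5, and bears the formal positive charge, while O2 bears the formal negative charge and has no other bond. C5 is a methylene carbon joined to N7 and C4. C4 is joined to C5 and to a cyclobutyl group, and it holds two hydrogens, of which H4 is the one that moves. H4 passes from C4 to O2. The right side is two molecules. One is the hydroxylamine `C[N:7](C)[OH:2]`, in which the uncharged N7 is bonded to O2, and O2 carries the former H4. The other is the alkene `[CH2:5]=[CH:4]C1CCC1`, where C4-C5 rises to a double bond; C5 is now a methylene end, and C4 holds one hydrogen and the cyclobutyl group. Reaction energies are differences between the separate, relaxed molecules of the two sides; one set of geometries, optimised at B3LYP-D3(BJ)/def2-SVP, serves both levels; the comparison is of electronic energies in the gas phase. The reaction energy of this step is -1.0 kcal/mol at B3LYP/def2-SVP, 6.4 kcal/mol at B3LYP-D3(BJ)/def2-SVP; that is a shift of +7.4 kcal/mol; so the reaction energy changes sign with the level. Over 61 counted steps of this class, the shift has its median at +8.2 kcal/mol; +6.5 kcal/mol to +10.3 kcal/mol holds eight of ten; this step, one of those counted, lies inside that span. As to a further step of the class, its reaction energy at B3LYP/def2-SVP plus 8.2 kcal/mol stands for the one at B3LYP-D3(BJ)/def2-SVP, give or take 2.1 kcal/mol, that span's farthest reach from its median; the margin is on the shift between the two levels alone, not on how accurate either level is. This step by the rule: -1.0 kcal/mol plus 8.2 kcal/mol comes to 7.2 kcal/mol, where B3LYP-D3(BJ)/def2-SVP gives 6.4 kcal/mol, a gap of 0.8 kcal/mol, inside the margin.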